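Let me read the two structures before anything else. `[CH:5]#[N+:2][CH2-:4]` is a chain of three heavy atoms. C5 bears one hydrogen and a triple bond to N2, N2 carries the formal plus charge, and C4 is a methylene end with the formal minus charge. `c1ccc([C:9]#[CH:6])nc1` is a terminal alkyne. C6 bears one hydrogen. C9 bears the pyridine ring, joined at the ring carbon next to the ring nitrogen. So the alkyne has one bare end and one substituted end, and the chain has two different ends.

I can see two ways to join them, and I write both down. On path 2, C5-C9 forms and C4-C6 forms. The pyridine ring then sits on the ring carbon bonded to C5, and the product is `[CH:5]1=[N:2][CH2:4][CH:6]=[C:9]1c1ccccn1`. On path 1, C5-C6 forms and C4-C9 forms. The pyridine ring then sits on the ring carbon bonded to C4, and the product is `[CH:5]1=[N:2][CH2:4][C:9](c2ccccn2)=[CH:6]1`. Two bonds form on each path, and each product has a five-membered ring. In both products N2 has a double bond to C5 and a single bond to C4, and the C6-C9 triple bond has become a double bond.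

The forecaster reasoned that C4 would be the nucleophilic end of the chain and C5 the electrophilic end, but was probably mistaken, as the nucleophilic end of such a nitrile ylide is usually the nitrile carbon, here C5. It expected the pyridine ring to act as a withdrawing group on the alkyne. It reasoned that attack of C4 on C6 would put the growing charge on C9, where the ring could spread it. On that premise about the chain's ends, path 1 would mismatch the polarities of the two partners, the forecaster argued. The forecaster expected that path 2 would have the lower barrier. It guessed a definite size for the gap as well.

Now energies enter: unless something else is named, barriers are counted from the separated molecules and given in electronic energy, in the gas phase, at ωB97M-V/def2-TZVP//B3LYP-D3(BJ)/def2-SVP. The blind forecast that path 2 would have the lower barrier does not hold: the barrier in electronic energy above the separated molecules at ωB97M-V/def2-TZVP//B3LYP-D3(BJ)/def2-SVP in the gas phase on path 2, 7.5 kcal/mol, is higher than that on path 1, 6.3 kcal/mol. On the size of the gap, the blind forecast of 2.5 kcal/mol for the gap by which path 2 would lie below the other, both barriers taken in electronic energy above the separated molecules at ωB97M-V/def2-TZVP//B3LYP-D3(BJ)/def2-SVP in the gas phase, came out 3.7 kcal/mol too large.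

I go to the transition state of path 2. C4-C6 joins the methylene end to the bare alkyne end, and C5-C9 joins the other end of the chain to the carbon with the ring. The optimised structure has lengths of 2.39 Å for C5-C9 and 2.63 Å for C4-C6 at the transition state of path 2.

Now path 1, at its own transition state. Here C5-C6 joins the nitrogen-bound methine end to the bare alkyne end, and C4-C9 joins the methylene end to the carbon with the ring. The calculation finds lengths of 2.37 Å for C5-C6 and 2.53 Å for C4-C9 at the transition state of path 1.

With both saddle points in hand, I set the two barriers next to each other. The barrier in electronic energy above the separated molecules at ωB97M-V/def2-TZVP//B3LYP-D3(BJ)/def2-SVP in the gas phase of path 1 lies 1.2 kcal/mol below that of path 2. The verdict on the pair: path 1 is favoured over path 2, of the paths computed.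

What sets the two transition states apart? I need one convention before I ask: the bond orders are of Wiberg's kind, in the IAO basis, at B3LYP-D3(BJ)/def2-SVP. I take the position on the path to begin with. The transition state is early in both paths. Next question: how far have the forming bonds come? The mean share of their change in bond order that the two forming bonds have made at the transition state of path 2, 18%, and that at the transition state of path 1, 19%, are about the same. Then the balance between the two forming bonds. The synchronicity at the transition state of path 1, 0.86, is smaller than that at the transition state of path 2, 0.98. On path 2 I can be specific: at the transition state of path 2, C5-C9 and C4-C6 are about equally far along.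

The products come next. The reaction energy in electronic energy between the separate, relaxed molecules of the two sides at ωB97M-V/def2-TZVP//B3LYP-D3(BJ)/def2-SVP in the gas phase on path 2, -98.2 kcal/mol, and that on path 1, -99.1 kcal/mol, are about the same.

One last pair of barriers remains. The barrier in electronic energy above the separated molecules at B3LYP-D3(BJ)/def2-SVP in the gas phase on path 1, 3.2 kcal/mol, is lower than that on path 2, 5.0 kcal/mol.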